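`O=C1NC(=O)/C(=C/c2c[c:8]([CH3:9])[n:12](-[c:1]3[c:2]([C:10](F)([F:3])[F:5])ccc[cH:6]3)[c:4]2[CH3:11])S1`

Look first at the groups that flank the bond N12-C1, the moving part of this molecule, where a pyrrole ring meets a benzene ring through its nitrogen.

`O=C1NC(=O)/C(=C/c2c[c:8]([CH3:9])[n:12](-[c:1]3[c:2]([C:10](F)([F:3])[F:5])ccc[cH:6]3)[c:4]2[CH3:11])S1`

Around N12-C1, C8 bears a methyl group, C4 bears a methyl group, C2 bears a trifluoromethyl group and C6 bears a hydrogen. The step is a rotation about the bond between two aromatic rings, by way of the flat form. One ring bears like groups on both sides of the axis, so the other way through the plane brings the same kinds of group together.

The forecaster began from the drawing alone and reasoned that, with every flanking position but one occupied, conjugation across the bond cannot compete with steric repulsion, leaving the minimum almost perpendicular and tilted only a little by the uneven substitution. In the flat form, the forecaster judged, the bulky trifluoromethyl group on C2 drives straight into the methyl on C4, and this is the dominant clash, while the methyl on C8 presses on H6 at a smaller but real cost. The forecaster added that the methyl on C4 is buttressed by the neighbouring ring carbon with its large arylidene substituent, and cannot easily bend away. Relief, the forecaster thought, begins with the pyrrole ring, which splays its substituents outward and opens the gap compared with a biaryl of benzene rings. The forecaster also counted on bending of the exocyclic bonds, stretching of the central bond, puckering of both rings and rotation of the trifluoromethyl group into a staggered arrangement. These distortions, in the forecaster's view, keep the barrier under the extremes of biphenyls with every flanking position filled, yet the crossing stays very costly and the axis configurationally stable.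

Now turn to the calculation. All of this is for the gas phase, in electronic energy, with barriers taken from the minimum where the turn starts. The neural network potential OrbMol v2 stands in for ωB97M-V/def2-TZVPD throughout; only one starting conformer was followed. Start and end differ by 0.0 kcal/mol and count as level.

What does the crossing cost? The calculation finds a climb of 39.5 kcal/mol to the saddle point. The forecast of 32.0 kcal/mol for the barrier was 7.5 kcal/mol too low.

How far does the axis turn? The twist about N12-C1 reads 16° at the transition state, against about 90° in the first minimum and about 85° in the second minimum. For the twist at the start the guess was 86°, about 4° too narrow. At the transition state the torsion angle C8-N12-C1-C2 comes to 170°.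

Which groups meet on the way through? At the transition state C8 faces C6 and C4 faces C2. Take the pair C8 and C6 first. The nearest approach on that side is H9···H6 at 1.91 Å. Now take the pair C4 and C2. At the transition state H11···F5 is down to 2.12 Å.

What does the trifluoromethyl group do? The dihedral angle C1-C2-C10-F3 measures 143° at the transition state, and the group joined through C2-C10 turns along with it.

And the bond itself? In the first minimum N12-C1 is 1.42 Å, at the transition state 1.44 Å, in the second minimum 1.43 Å. In the first minimum the angle N12-C1-C6 is 119°, at the transition state 115°, in the second minimum 119°.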